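A: Seen cold, `C[CH2:5][C:1](=O)[O:9][C:8](=O)O>>C[CH2:5][C:8](=O)O.O=[C:1]=[O:9]` looks like one carbon walking between two carbonyl carbons. The forecaster thought of it at once as a four-center shift tied to the loss of carbon dioxide.

B: Walk me through the structure before we go further. What sits on each of those two carbons?

A: C1 carries C5 of the ethyl group, a carbonyl oxygen and the bridging O9. C8 carries O9, a carbonyl oxygen and a hydroxyl group.

B: And what has to change?

A: C5-C8 forms, C5-C1 breaks and C8-O9 breaks, while C1-O9 rises to a double bond. C1 and O9 leave as carbon dioxide, and C8 becomes the carboxyl carbon of the acid.

B: What cost did the forecaster see in that?

A: The forecaster reasoned that a saturated carbon has no lone pair or pi system to help it across. It expected C5 to be held between the two carbonyl carbons by weak partial bonds. It expected the small ring to add to that cost. The forecaster concluded that nothing in the structures should relieve it dramatically.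

B: And the shape of the saddle point?

A: The forecaster reasoned that one carbon passing between two similar carbonyl carbons should be a symmetric transfer. It expected the transition state to lie roughly midway. It expected C5-C1 to be clearly stretched at that point. The forecaster also pictured C8-O9 stretched beyond a normal single bond and still unbroken.

B: Then to the calculation. How high is the climb?

A: What follows is electronic energy at M06-2X/def2-TZVP on geometries from B3LYP-D3(BJ)/def2-SVP in the gas phase wherever nothing else is named, with each barrier counted from the minimum at the reactant end of the path. Between the two ends, the step has a reaction energy of -13.8 kcal/mol in electronic energy between the minima at the two ends of the path at M06-2X/def2-TZVP//B3LYP-D3(BJ)/def2-SVP in the gas phase. The climb itself comes out as an 85.6 kcal/mol barrier in electronic energy above the minimum at the reactant end of the path at M06-2X/def2-TZVP//B3LYP-D3(BJ)/def2-SVP in the gas phase. The blind forecast of 62.0 kcal/mol for the barrier in electronic energy above the minimum at the reactant end of the path at M06-2X/def2-TZVP//B3LYP-D3(BJ)/def2-SVP in the gas phase lies 23.6 kcal/mol under the calculated value.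

B: Is this really a single saddle point?

A: The path runs in one stage. The saddle point has a single imaginary frequency of 868i cm-1, and the reacting atoms form a ring of four atoms there.

B: Take the bond to the departing carbon dioxide unit.

A: For C5-C1 the optimised structures have a C5-C1 distance of 1.51 Å at the reactant end of the path and a C5-C1 distance of 1.96 Å at the transition state. The forecast of 2.05 Å for C5-C1 is 0.09 Å longer than the calculated value and counts as a hit.

B: Now the bridge.

A: The same two points give a C8-O9 distance of 1.37 Å at the reactant end of the path and a C8-O9 distance of 1.76 Å at the transition state. The forecast of 1.80 Å for C8-O9 is 0.04 Å longer than the calculated value and counts as a hit.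

B: What of the new bond?

A: The computed geometry has a C5-C8 distance of 1.97 Å, beside a C5-C8 distance of 1.51 Å at the product end of the path. C5-C8 at the transition state, 1.97 Å, and C5-C1, 1.96 Å, are about the same.

B: Which bonds carry the motion across the saddle point?

A: All three appear in the mode. Of the stretching of the three forming and breaking bonds in the imaginary mode, C5-C1 makes up 39%. Of the stretching of the three forming and breaking bonds in the imaginary mode, C5-C8 makes up 32%. Of the stretching of the three forming and breaking bonds in the imaginary mode, C8-O9 makes up 29%.

B: Does charge move on the atoms involved?

A: The bond orders are of Wiberg's kind, in the IAO basis and the charges are IAO charges, at B3LYP-D3(BJ)/def2-SVP. The migrating carbon has -0.28 e on C5 at the reactant end of the path and -0.39 e on C5 at the transition state. The receiving carbon has 0.68 e on C8 at the reactant end of the path and 0.61 e on C8 at the transition state.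

B: How far have the bonds come at the saddle point?

A: The computed structure carries a bond order of 0.41 for C5-C8, a bond order of 0.41 for C5-C1 and a bond order of 0.39 for C8-O9. The bond on its way to carbon dioxide shows a bond order of 1.43 for C1-O9. Of the two breaking bonds, the bond order of C5-C1 at the transition state, 0.41, and that of C8-O9, 0.39, are about the same.

B: And as progress?

A: C5-C8 stands at 42% of its change in bond order at the transition state. C5-C1 stands at 58% of its change in bond order. C8-O9 stands at 58% of its change in bond order. At the transition state, C8-O9 and C5-C1 are about equally far along.

B: And the look of the whole transition state?

A: The three forming and breaking bonds have made 53% of their change in bond order on average at the transition state. The blind forecast that the transition state would be central holds: the saddle point is central.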